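In the step `CN(C)C(=O)[C@H:8]1[CH2:9][O:4][C:2]1=O>>CN(C)C(=O)[CH:8]=[CH2:9].O=[C:2]=[O:4]`, a dimethylamide group sits on C8, and C8 stands next to the carbonyl carbon C2 and the methylene carbon C9. As drawn, from left to right, this step is a loss of carbon dioxide from a beta-lactone ([2+2] cycloreversion to an alkene).

The reactant is one molecule, a four-membered lactone with an amide side chain. The ring oxygen O4 links C2 to C9, and C2 also bears a carbonyl oxygen outside the ring. Besides the amide carbonyl carbon, C8 carries one hydrogen, and it is drawn as a stereocentre with a defined configuration. C9 carries two hydrogens. On the product side stand two separate molecules. One is carbon dioxide, built from C2, O4 and the carbonyl oxygen of the lactone. The other is an acrylamide, a terminal alkene with C9 as its methylene end and the dimethylamide carbonyl group on C8. Two bonds break, C8-C2 and C9-O4. C8-C9 rises to a double bond, and O4-C2 rises to a double bond. As drawn, C8 is a stereocentre on the reactant side only.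

By reaction energy is meant the difference between the separate, relaxed molecules of the two sides; the geometries come from B3LYP-D3(BJ)/def2-SVP and stay the same at both levels; all energies are electronic energies in the gas phase. For this step the calculation gives a reaction energy of -8.5 kcal/mol at B3LYP-D3(BJ)/def2-SVP and of -8.4 kcal/mol at ωB97M-V/def2-TZVP; the shift is +0.1 kcal/mol. Among the 172 steps counted for this class, shifts run from +0.3 kcal/mol to +1.7 kcal/mol in eight cases of ten, with a median of +1.2 kcal/mol; among those counted, this step lies under that span. For a further step of this class, the class's rule gives its reaction energy at ωB97M-V/def2-TZVP as the one at B3LYP-D3(BJ)/def2-SVP plus 1.2 kcal/mol, usually to within 0.9 kcal/mol, that span's farthest reach from its median; what the margin covers is the shift's spread among the counted steps, not the error of either level. Worked on this step, -8.5 kcal/mol plus 1.2 kcal/mol makes -7.3 kcal/mol, where ωB97M-V/def2-TZVP gives -8.4 kcal/mol, a gap of 1.1 kcal/mol, outside the margin.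

How often such an estimate holds was counted on some computed cases of the class; for further cases it may hold less often.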